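Take the reaction as drawn, `F/[C:8](=[CH:10]/[CH:2]=[CH:3]\[CH:4]=[CH2:9])[CH2:6]c1ccccc1>>F[C:8](/[CH:10]=[CH:2]\[CH:3]=[CH:4]/[CH3:9])=[CH:6]\c1ccccc1`, and read off what sits at the reacting atoms. As drawn, from left to right, this step is a [1,7]-sigmatropic hydrogen shift. Which atom gives up the hydrogen? C6 does: it is a methylene carbon bearing a phenyl group and two hydrogens, one of them named H6, and its remaining neighbour is C8. What do you find on C8? It carries the fluorine atom and a double bond to C10. From there a conjugated triene runs along the chain, with double bonds between C8 and C10, between C2 and C3, and between C4 and C9, linked by the single bonds C10-C2 and C3-C4. The double bond between C2 and C3 is drawn cis. And which atom receives the hydrogen? That is C9, the methylene end of the triene, seven carbons along the chain if you count C6 and C9 themselves.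

Now, which bonds change? The H6-C6 bond breaks and the H6-C9 bond forms. Along the chain, C4-C9, C2-C3 and C8-C10 each drop to a single bond, and C6-C8, C10-C2 and C3-C4 each rise to a double bond. No bond to fluorine changes, and the phenyl ring stands as drawn on both sides.

What is new in the product? C9 now belongs to a methyl group on C4, and C6 bears the phenyl group and one hydrogen, with a double bond to the fluorine-bearing C8.

Gas phase, electronic energies, barriers from the reactant at its lowest located minimum; the geometries come from B3LYP-D3(BJ)/def2-SVP. This step's barrier is 26.0 kcal/mol at M06-2X/def2-TZVP and 27.4 kcal/mol at ωB97M-V/def2-TZVP: it moves by +1.4 kcal/mol. Among the 151 steps of its class computed alike the median move is +1.4 kcal/mol; between +1.0 kcal/mol and +1.9 kcal/mol lie eight of ten: this step lies inside that span. In eight of ten or more of these steps the class's median, added to the barrier at M06-2X/def2-TZVP, gave the barrier at ωB97M-V/def2-TZVP to within 0.5 kcal/mol: on a next step of the class computed alike allow for that much. For this step too the sum came within the allowance: 27.4 kcal/mol, 0.0 kcal/mol from its barrier at ωB97M-V/def2-TZVP.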